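Before any number is trusted, the bonds have to be counted. In `C[C@@H]1[N:2]([CH3:6])[CH2:8]1` two bonds to hydrogen break: C6-H6 on the methyl group at nitrogen is lost, and C8-H8 on the ring methylene carbon is lost. One bond forms: H8-H6 is the new bond that makes `[H][H]`. What remains is `C[C@@H]1[N+:2]([CH2-:6])=[CH:8]1`, drawn with a positive formal charge on N2, a negative formal charge on C6 and a double bond from N2 to C8 inside the ring. The whole step reads `C[C@@H]1[N:2]([CH3:6])[CH2:8]1>>C[C@@H]1[N+:2]([CH2-:6])=[CH:8]1.[H][H]`.

What do the drawn structures say by themselves? The reactant is a neutral three-membered ring of one nitrogen and two carbons, with a methyl group on the nitrogen and another on a ring carbon. The two hydrogens that leave sit on C6 and C8, and both of these carbons are bonded to N2. The product keeps the small ring and carries two formal charges. The drawing tells nothing about the height of the saddle point.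

How high is the barrier, and counted from where? A convention is needed before that can be asked, and here it is: barriers are counted from the minimum at the reactant end of the path; unless something else is named they are given in electronic energy, in the gas phase, at B3LYP-D3(BJ)/def2-SVP. At the level where the geometries were optimised, the step has a barrier of 80.8 kcal/mol in electronic energy above the minimum at the reactant end of the path at B3LYP-D3(BJ)/def2-SVP in the gas phase. How does the product side stand against the reactant side? Between the two ends lies a reaction energy in electronic energy between the minima at the two ends of the path at B3LYP-D3(BJ)/def2-SVP in the gas phase that comes to 68.2 kcal/mol.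

A sceptic now asks what belongs to the step and what belongs to the level. The nearest question concerns the dispersion term alone. With that term left out, the single points yield a barrier of 82.4 kcal/mol in electronic energy above the minimum at the reactant end of the path at B3LYP/def2-SVP//B3LYP-D3(BJ)/def2-SVP in the gas phase. As for the term's share, at B3LYP-D3(BJ)/def2-SVP, in electronic energy, the D3(BJ) dispersion term lowers the barrier, counted from the minimum at the reactant end of the path, by 1.6 kcal/mol.

What does another level with another basis set make of the same saddle point and minima? One such calculation arrives at a barrier of 89.1 kcal/mol in electronic energy above the minimum at the reactant end of the path at M06-2X/def2-TZVP//B3LYP-D3(BJ)/def2-SVP in the gas phase. Against the geometry's own level, in electronic energy in the gas phase, the change from B3LYP-D3(BJ)/def2-SVP to M06-2X/def2-TZVP//B3LYP-D3(BJ)/def2-SVP raises the barrier, counted from the minimum at the reactant end of the path, by 8.3 kcal/mol. For the two ends of the path this level has a reaction energy in electronic energy between the minima at the two ends of the path at M06-2X/def2-TZVP//B3LYP-D3(BJ)/def2-SVP in the gas phase that comes to 72.7 kcal/mol.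

One level remains to be asked. Its answer for the two ends is a reaction energy in electronic energy between the minima at the two ends of the path at ωB97M-V/def2-TZVP//B3LYP-D3(BJ)/def2-SVP in the gas phase that comes to 74.8 kcal/mol. For the height of the saddle point it brings a barrier of 89.1 kcal/mol in electronic energy above the minimum at the reactant end of the path at ωB97M-V/def2-TZVP//B3LYP-D3(BJ)/def2-SVP in the gas phase. Set beside the starting value, in electronic energy in the gas phase, the change from B3LYP-D3(BJ)/def2-SVP to ωB97M-V/def2-TZVP//B3LYP-D3(BJ)/def2-SVP raises the barrier, counted from the minimum at the reactant end of the path, by 8.3 kcal/mol.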